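What has to be made and broken in `C[NH:7][C:3]#N.C/[CH:4]=[CH:6]\N>>C[CH:4]([C:3]#N)[CH:6](N)[NH:7]C`, and what does the barrier of this step come to?

C3-C4 and N7-C6 have to be made, N7-C3 has to be broken, and C6-C4 drops to a single bond. The steps of one class all share one pattern of changing bonds between the same elements; in this step a carbon-carbon bond forms, a carbon-nitrogen bond forms, a carbon-nitrogen bond breaks and a carbon-carbon double bond becomes a single bond; the members are steps that start from two molecules, taken from a public data set and computed anew. Of a structure only the changing bonds, and which of them have an atom in common, decide on membership; 10 non-hydrogen atoms is the largest member's size.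

Take the two molecules in turn. In `C[NH:7][C:3]#N`, N7 carries a methyl group, one hydrogen and C3, and C3 is the carbon of a cyano group, triply bonded to an unlabelled nitrogen; this molecule is a cyanamide, its cyano group standing on nitrogen. In `C/[CH:4]=[CH:6]\N`, an enamine, C4 and C6 are the two carbons of the double bond. C4 carries a methyl group and one hydrogen, and C6 carries an amino group and one hydrogen. The two molecules are separate as drawn, and each new bond joins an atom of the cyanamide to a carbon of the enamine, which takes the cyanamide apart into its cyano group and its methylamino unit. At the saddle point the reacting atoms C3, C4, C6 and N7 form a ring of four atoms. In the product, `C[NH:7][CH:6](N)[CH:4](C)[C:3]#N`, each former double-bond carbon bears one of these two parts: C4 now holds a methyl group, a hydrogen and the cyano group, and C6 holds a hydrogen and two nitrogens, its amino group and N7.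

B3LYP-D3(BJ)/def2-SVP for energies, geometries and harmonic frequencies alike, ideal gases at 298.15 K and 1 atm each; in this class two molecules meet at the saddle point, and barriers count from the separated molecules. To reach a free energy of activation the electronic barrier is corrected for zero-point energy, for thermal enthalpy and, through minus the temperature times its change, for entropy. The electronic barrier of this step, 36.6 kcal/mol, becomes 51.0 kcal/mol in free energy: the correction amounts to +14.4 kcal/mol. +14.0 kcal/mol is the entropy term by itself: where two molecules moved and turned freely, one unit does so at the saddle point, and the rest has become vibration. 210 steps counted for the class: a median correction of +14.1 kcal/mol, four in five between +12.6 kcal/mol and +15.5 kcal/mol; this step's correction lies inside that range. The rule to carry over: electronic barrier plus 14.1 kcal/mol gives the barrier in free energy, within 1.5 kcal/mol for at least four in five counted steps. This step's own sum, 50.7 kcal/mol, misses the computed 51.0 kcal/mol by 0.3 kcal/mol: inside the margin.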